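What is drawn? The step, with labels on its reacting atoms, is `CC(=O)O[C:4]1=[C:10](C)[N:6](c2ccccc2)[C:2](=[O:8])[C:1]1=[O:7]>>CC(=O)O[C:4](/[C:10](C)=[N:6]/c1ccccc1)=[C:1]=[O:7].[C-:2]#[O+:8]`.

As drawn, from left to right, this step is a loss of carbon monoxide from a pyrrole-2,3-dione to an imidoylketene.

Which groups sit on or next to the reacting atoms? The reactant has a five-membered ring, with the atoms in the order C1, C2, N6, C10, C4. C1 and C2 are neighbouring carbonyl carbons, carrying O7 and O8. N6 carries a phenyl group and no hydrogen. C10 carries a methyl group. C4 carries an acetoxy group through its ester oxygen, and C4-C10 is the double bond of the ring.

Which bonds are lost? Two bonds break, N6-C2 and C2-C1. They are the two ring bonds of C2, and the ring opens as C2 departs with O8. The departing molecule is carbon monoxide, drawn with a triple bond between C2 and O8, a formal negative charge on C2 and a formal positive charge on O8. In the reactant, C2-O8 is a double bond.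

What is drawn for the atoms that remain? They form an open chain with the ketene at one end and the imidoyl unit at the other. C1-C4 rises to a double bond, and C1 has two neighbours, C4 and O7. C4-C10 drops to a single bond. N6-C10 rises to a double bond.

Every barrier is taken from the reactant at its lowest located minimum; no structure was relaxed in a solvent model: each such model acts on the gas-phase geometries as they are; the level is B3LYP-D3(BJ)/def2-SVP throughout, and the kind of energy is electronic.

This step has a barrier of 45.8 kcal/mol in the gas phase and one of 50.9 kcal/mol in a conductor-like polarizable continuum model of acetonitrile; the shift with the change of medium is +5.1 kcal/mol.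

Taking the 245 counted steps of the class together, eight of ten shifts lie from +4.0 kcal/mol to +6.0 kcal/mol, around a median of +5.1 kcal/mol; this step, itself counted, lies within that span.

Should a further step of the class come up, the class's rule gives that step's barrier in the conductor-like model of acetonitrile as the one in the gas phase plus 5.1 kcal/mol, plus or minus 1.1 kcal/mol, the span's greatest distance from the median; what the margin covers is the shift's spread among the counted steps, not a model's error.

Put to this step, the rule gives 45.8 kcal/mol plus 5.1 kcal/mol, or 50.9 kcal/mol: to the tenth the barrier computed in the conductor-like model of acetonitrile; had nothing been added, 5.1 kcal/mol would lie between the two.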